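Let us put the step on the board and read it slowly: `C/[CH:9]=[S+:3]/[O-:6].c1coc([C:2]2=[CH:1]CCCC2)n1>>C[C@H:9]1[S:3][O:6][C@H:1]2CCCC[C@@:2]12c1ncco1`. We begin with what sits on the atoms that react. The sulfine `C/[CH:9]=[S+:3]/[O-:6]` has C9 at one end: C9 carries a methyl group and one hydrogen and is double-bonded to S3. S3 carries the formal positive charge and is bonded to O6, which carries the formal negative charge. The alkene `[CH:1]1=[C:2](c2ncco2)CCCC1` is a six-membered ring of carbons with one double bond in it. That double bond joins C1 and C2. C1 carries one hydrogen and a methylene group of the ring. C2 carries a methylene group of the ring and an oxazole ring, attached through the carbon that stands between the oxazole's oxygen and nitrogen. The two ends of the double bond differ: C2 holds the oxazole ring, C1 a hydrogen.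

On the right of the arrow, C9 is bonded to C2 and O6 is bonded to C1, so C9, S3, O6, C1 and C2 stand in one new ring. Neither S3 nor O6 carries a formal charge on the right. C9-C2 and O6-C1 are the two new bonds. They reach from C9 and O6, the two atoms flanking S3, to C2 and C1, the two ends of the double bond. C9-S3 drops to a single bond, and C2-C1 drops to a single bond. C2 ends up bonded to four carbons: C9, C1, a ring methylene carbon and the oxazole carbon. C9 keeps its methyl group and its hydrogen, and C1 keeps its hydrogen.

The step drawn here, read from left to right, is a 1,3-dipolar cycloaddition of a sulfine (a thiocarbonyl oxide) to an alkene.

Two conventions come in here. Barriers are counted from the complex of the two partners; unless something else is named they are given in electronic energy, in the gas phase, at B3LYP-D3(BJ)/def2-SVP. Bond orders are Wiberg bond orders in the IAO basis.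

We look at the pairs C9 with C2 and O6 with C1. At 2% of the stretch of the path in which the bonds change the electronic energy at B3LYP-D3(BJ)/def2-SVP in the gas phase is 11.6 kcal/mol above the complex of the two partners, with C9-C2 at 2.78 Å (bond order 0.05), O6-C1 at 2.54 Å (0.07).

Where does the transition state lie? The transition state lies at 48% of the stretch of the path in which the bonds change.

How far have the bonds come at that point? Judged by how far the bond changes have come at the transition state, 36% on average (under 40% early, over 60% late), the transition state is early; the per cent of the stretch says where it lies on the way, which is another measure.

How high is the saddle point? The calculation finds a 20.4 kcal/mol barrier in electronic energy above the complex of the two partners at B3LYP-D3(BJ)/def2-SVP in the gas phase. Beside it stands a 27.9 kcal/mol barrier in electronic energy above the complex of the two partners at ωB97M-V/def2-TZVP//B3LYP-D3(BJ)/def2-SVP in the gas phase. The path has a single stage.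

Let us return to C9-C2 and O6-C1. At 100% of the stretch of the path in which the bonds change the electronic energy at B3LYP-D3(BJ)/def2-SVP in the gas phase is 13.5 kcal/mol below the complex of the two partners, with C9-C2 at 1.73 Å (bond order 0.87), O6-C1 at 1.48 Å (0.92). The point at 100% of that stretch is not the path's end: its energy stands 10.6 kcal/mol above the minimum at the product end of the path. The calculation gives a reaction energy of -24.1 kcal/mol in electronic energy between the minima at the two ends of the path at B3LYP-D3(BJ)/def2-SVP in the gas phase.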